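In `COC/[CH:9]=[CH:1]/[CH:4]=[CH2:7].FC[CH:5]=[O:2]>>COC[C@H:9]1[CH:1]=[CH:4][CH2:7][C@H:5](CF)[O:2]1` you have to make two bonds, C7-C5 and C9-O2. What gives way in exchange? C5-O2 drops to a single bond, C1-C9 drops to a single bond, C7-C4 drops to a single bond, and C4-C1 rises to a double bond. Look at the substituents: C9 carries the methoxymethyl group, and C5 carries the fluoromethyl group. And the product? C9, C1, C4, C7, C5 and O2 close a ring of six atoms as drawn, with the double bond between C1 and C4.

The step drawn here, read from left to right, is a hetero-Diels-Alder reaction of a diene with a heterodienophile.

Where does the calculation stand? The saddle point and the minima on both sides were optimised at B3LYP-D3(BJ)/def2-SVP in gas phase, and each other level you will meet today is a single point on that set of geometries. At the saddle point the reacting atoms form a ring of six atoms, and the shape is exo. That leaves you with open questions. How high is the barrier? What does each other level give for it? And what does the whole step release?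

Before any number, fix the convention: unless the sentence names something else, read every energy as electronic energy at B3LYP-D3(BJ)/def2-SVP in the gas phase and every barrier as measured from the separated molecules. The optimised structures give a barrier that comes to 15.0 kcal/mol above the separated molecules, in electronic energy at B3LYP-D3(BJ)/def2-SVP in the gas phase. Now keep the geometries and change the level. One single point yields a barrier that comes to 19.9 kcal/mol above the separated molecules, in electronic energy at M06-2X/6-311+G(d,p)//B3LYP-D3(BJ)/def2-SVP in the gas phase. A second single point returns a barrier that comes to 17.2 kcal/mol above the separated molecules, in electronic energy at PBE0-D3(BJ)/def2-TZVP//B3LYP-D3(BJ)/def2-SVP in the gas phase.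

What about the two ends of the path? For the step as a whole, you start from a reaction energy of -31.0 kcal/mol between the separate, relaxed molecules of the two sides, in electronic energy at B3LYP-D3(BJ)/def2-SVP in the gas phase. The first single point gives you a reaction energy of -32.2 kcal/mol between the separate, relaxed molecules of the two sides, in electronic energy at M06-2X/6-311+G(d,p)//B3LYP-D3(BJ)/def2-SVP in the gas phase. The second gives you a reaction energy of -32.3 kcal/mol between the separate, relaxed molecules of the two sides, in electronic energy at PBE0-D3(BJ)/def2-TZVP//B3LYP-D3(BJ)/def2-SVP in the gas phase.

Back to the barrier, then. What separates each single point from the level of the geometry? Take them in the same order. Set against B3LYP-D3(BJ)/def2-SVP, M06-2X/6-311+G(d,p)//B3LYP-D3(BJ)/def2-SVP raises the barrier, counted from the separated molecules, by 4.9 kcal/mol; both barriers are in electronic energy in the gas phase. And for the other one, set against B3LYP-D3(BJ)/def2-SVP, PBE0-D3(BJ)/def2-TZVP//B3LYP-D3(BJ)/def2-SVP raises the barrier, counted from the separated molecules, by 2.2 kcal/mol; both barriers are in electronic energy in the gas phase.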